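I start with the drawing: `CC1(C)CC(=O)[N-:1]/[N+:7]1=[CH:8]/C.C[N:4]=[CH2:6]>>CC1(C)CC(=O)[N:1]2[N:7]1[C@@H:8](C)[CH2:6][N:4]2C`. One partner is a five-membered ring holding two adjacent nitrogens, a carbonyl group, a methylene group and a carbon with two methyl groups. N1 carries the formal negative charge and sits next to the carbonyl group. N7 carries the formal positive charge and is joined to the ring carbon with the two methyl groups. C8 is double-bonded to N7 and bears one methyl group and one hydrogen. In the other partner, C6 is a methylene end, double-bonded to N4, and N4 bears a methyl group.

Now I read off what must change. Two bonds form: C8-C6 and N1-N4. C8-N7 drops to a single bond. C6-N4 drops to a single bond. N1, N7, C8, C6 and N4 then make a new ring, and N1 and N7 belong to both rings.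

As drawn, from left to right, this step is a 1,3-dipolar cycloaddition of an azomethine imine to an imine. This way round is one of two ways in which these two partners could add; calculation alone does not settle which way such partners take in an experiment.

I take the exo saddle point. My questions are set. How high does it stand? From which zero do I count it? How far does the number move from one method to the next? Where does the step end?

I fix the convention now: unless the sentence names something else, read every energy as electronic energy at ωB97M-V/def2-TZVP on geometries from B3LYP-D3(BJ)/def2-SVP in the gas phase and every barrier as measured from the separated molecules. For this step the calculation finds a barrier of 14.1 kcal/mol in electronic energy above the separated molecules at ωB97M-V/def2-TZVP//B3LYP-D3(BJ)/def2-SVP in the gas phase.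

That count begins at the two molecules apart. The partners also form a complex, and I treat that minimum as a second starting point. The same saddle point carries a barrier of 21.1 kcal/mol in electronic energy above the complex of the two partners at ωB97M-V/def2-TZVP//B3LYP-D3(BJ)/def2-SVP in the gas phase. How far apart do the two zeros lie? Counted from the complex of the two partners the barrier in electronic energy at B3LYP-D3(BJ)/def2-SVP in the gas phase is 10.1 kcal/mol higher than counted from the separated molecules. The depth of the complex is no sharp number here: in a double-zeta basis close partners borrow each other's basis functions, and that lowers both the complex and the transition state by a few kcal/mol against the separated molecules.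

Now I keep the structures and change the method. Level after level on the same structures (the saddle point and the minima on both sides, from B3LYP-D3(BJ)/def2-SVP), the barrier in electronic energy above the separated molecules in the gas phase reads 7.8 kcal/mol at B3LYP-D3(BJ)/def2-SVP, 16.8 kcal/mol at B3LYP/6-31G(d), 14.4 kcal/mol at B3LYP-D3(BJ)/def2-TZVP, 9.1 kcal/mol at ωB97X-D/def2-SVP and 14.1 kcal/mol at ωB97M-V/def2-TZVP. I go through the shifts one at a time. Set against B3LYP-D3(BJ)/def2-SVP, B3LYP/6-31G(d)//B3LYP-D3(BJ)/def2-SVP raises the barrier, counted from the separated molecules, by 9.0 kcal/mol; both barriers are in electronic energy in the gas phase. Next, set against B3LYP-D3(BJ)/def2-SVP, B3LYP-D3(BJ)/def2-TZVP//B3LYP-D3(BJ)/def2-SVP raises the barrier, counted from the separated molecules, by 6.6 kcal/mol; both barriers are in electronic energy in the gas phase. Last, set against B3LYP-D3(BJ)/def2-SVP, ωB97X-D/def2-SVP//B3LYP-D3(BJ)/def2-SVP raises the barrier, counted from the separated molecules, by 1.3 kcal/mol; both barriers are in electronic energy in the gas phase.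

Where does the step lead? The path shows a -4.8 kcal/mol reaction energy in electronic energy between the minima at the two ends of the path at B3LYP-D3(BJ)/def2-SVP in the gas phase. The step ends with a -9.8 kcal/mol reaction energy in electronic energy between the minima at the two ends of the path at ωB97M-V/def2-TZVP//B3LYP-D3(BJ)/def2-SVP in the gas phase.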